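I start with what is drawn. The dipole `[CH2:8]=[N+:1]=[N-:9]` is a methylene carbon C8, a central nitrogen N1 with a formal positive charge, and an end nitrogen N9 with a formal negative charge. The alkene `[CH2:2]=[C:7](C)SC` has C7 bearing a methyl group and a methylthio group. Its partner C2 is a bare methylene end. In the product `CSC1(C)CN=NC1` a five-membered ring stands where the two molecules were.

Which bonds must change? C8-C7 forms. N9-C2 forms. C7-C2 drops to a single bond, and so does C8-N1. I commit to that and move on.

Now the expectation from the structures alone. The forecaster reasoned that the methylthio group pushes electron density onto C2. It thought that the dipole carbon would pair by nature with C2, while this path sends C8 to C7. The forecaster argued that a quaternary centre has to be built at C7, and it expected the methyl and sulfur groups to bend back there. Both points should raise the barrier above that of a plain alkene. For the reaction energy, the forecaster reasoned that two new sigma bonds replace pi bonding. It expected ring closure, the lost conjugation of sulfur with the double bond and the new quaternary carbon to take back a part of that gain.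

I need a convention: unless something else is named, an energy here is an electronic energy at ωB97M-V/def2-TZVP on geometries from B3LYP-D3(BJ)/def2-SVP in the gas phase, and a barrier is counted from the separated molecules. For the saddle point I then have a barrier in electronic energy above the separated molecules at ωB97M-V/def2-TZVP//B3LYP-D3(BJ)/def2-SVP in the gas phase that comes to 18.0 kcal/mol. The blind forecast of 23.0 kcal/mol for the barrier in electronic energy above the separated molecules at ωB97M-V/def2-TZVP//B3LYP-D3(BJ)/def2-SVP in the gas phase was 5.0 kcal/mol too high. On the product side, the blind forecast of -36.0 kcal/mol for the reaction energy in electronic energy between the separate, relaxed molecules of the two sides at ωB97M-V/def2-TZVP//B3LYP-D3(BJ)/def2-SVP in the gas phase was 0.4 kcal/mol too high, which counts as a hit.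

Same saddle point, other kinds of energy. Zero-point energy comes next: going from electronic energy to electronic energy with zero-point energy at B3LYP-D3(BJ)/def2-SVP in the gas phase raises the barrier, counted from the separated molecules, by 1.8 kcal/mol. The enthalpy of activation is the enthalpy of the saddle point minus that of the starting molecules, thermal terms included. Here I find a barrier in enthalpy above the separated molecules at ωB97M-V/def2-TZVP//B3LYP-D3(BJ)/def2-SVP in the gas phase that comes to 18.8 kcal/mol. In free energy the calculation gives a barrier in free energy (harmonic, 1 atm) above the separated molecules at ωB97M-V/def2-TZVP//B3LYP-D3(BJ)/def2-SVP in the gas phase that comes to 31.4 kcal/mol. With the low modes treated differently I get a barrier in free energy (low modes after Grimme, 1 atm) above the separated molecules at ωB97M-V/def2-TZVP//B3LYP-D3(BJ)/def2-SVP in the gas phase that comes to 31.5 kcal/mol. Changing the standard state leaves a barrier in free energy (low modes after Grimme, 1 M) above the separated molecules at ωB97M-V/def2-TZVP//B3LYP-D3(BJ)/def2-SVP in the gas phase that comes to 29.6 kcal/mol.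

Now other levels on the same geometries: the barrier in electronic energy above the separated molecules in the gas phase, always with the saddle point and the minima on both sides as optimised at B3LYP-D3(BJ)/def2-SVP, comes to 14.4 kcal/mol at B3LYP-D3(BJ)/def2-SVP, 13.4 kcal/mol at PBE0-D3(BJ)/def2-SVP, 18.1 kcal/mol at ωB97X-D/6-311+G(d,p), 17.6 kcal/mol at ωB97X-D/def2-SVP and 18.0 kcal/mol at ωB97M-V/def2-TZVP. Against the geometry's own level, going from B3LYP-D3(BJ)/def2-SVP to ωB97X-D/6-311+G(d,p)//B3LYP-D3(BJ)/def2-SVP, in electronic energy in the gas phase, raises the barrier, counted from the separated molecules, by 3.8 kcal/mol. With the other basis, going from B3LYP-D3(BJ)/def2-SVP to ωB97X-D/def2-SVP//B3LYP-D3(BJ)/def2-SVP, in electronic energy in the gas phase, raises the barrier, counted from the separated molecules, by 3.2 kcal/mol.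

The media come at the end. For acetonitrile, going from the gas phase to a conductor-like polarizable continuum model of acetonitrile at B3LYP-D3(BJ)/def2-SVP, in electronic energy, raises the barrier, counted from the separated molecules, by 1.2 kcal/mol, and going from the gas phase to the SMD (solvation model based on density) continuum model of acetonitrile at B3LYP-D3(BJ)/def2-SVP, in electronic energy, moves the barrier, counted from the separated molecules, by 0.4 kcal/mol, which counts as about the same. For toluene, going from the gas phase to a conductor-like polarizable continuum model of toluene at B3LYP-D3(BJ)/def2-SVP, in electronic energy, moves the barrier, counted from the separated molecules, by 0.7 kcal/mol, which counts as about the same, and going from the gas phase to the SMD (solvation model based on density) continuum model of toluene at B3LYP-D3(BJ)/def2-SVP, in electronic energy, moves the barrier, counted from the separated molecules, by 0.0 kcal/mol, which counts as about the same.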